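`COC(=O)O[C:8]1=[C:6](OC)[CH2:5][S:9](=O)(=O)[CH2:2]1`

Which bonds must be broken and made among C2, C5, C6, C8 and S9 in `COC(=O)O[C:8]1=[C:6](OC)[CH2:5][S:9](=O)(=O)[CH2:2]1>>COC(=O)O[C:8]([C:6](OC)=[CH2:5])=[CH2:2].O=[S:9]=O`, and what barrier does this step carry?

As drawn, from left to right, this step is a cheletropic loss of sulfur dioxide from a 3-sulfolene to a diene.

The reactant `COC(=O)O[C:8]1=[C:6](OC)[CH2:5][S:9](=O)(=O)[CH2:2]1` is a five-membered ring of four carbons and one sulfur. S9 joins the two methylene carbons C2 and C5; C2 is bonded to C8 and C5 to C6, and the ring's carbon-carbon double bond is C6-C8. S9 carries two doubly bonded oxygens, and its two remaining neighbours are C2 and C5. C6 bears a methoxy group. C8 bears a methyl carbonate group, attached through an oxygen atom. The two substituents therefore stand on the two ends of the ring's double bond, while C2 and C5 each carry two hydrogens and no substituent.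

Two bonds break, C5-S9 and C2-S9, and both of them are bonds to S9. No bond forms between atoms that are unconnected in the reactant. The remaining changes lie along the chain of the four carbons C5, C6, C8 and C2, which stays connected from reactant to product. C5-C6 rises to a double bond, C8-C2 rises to a double bond, and C6-C8 drops to a single bond.

The ring is open in the products: sulfur dioxide `O=[S:9]=O` holds S9 with its two oxygens, and the diene `[CH2:5]=[C:6](OC)[C:8](=[CH2:2])OC(=O)OC` ends in C2 and C5 as its two methylene termini.

Geometries from B3LYP-D3(BJ)/def2-SVP; on them electronic energies in the gas phase, barriers from the reactant at its lowest located minimum. At B3LYP-D3(BJ)/def2-SVP this step's barrier is 18.5 kcal/mol, at B3LYP-D3(BJ)/def2-TZVP 25.2 kcal/mol: a move by +6.7 kcal/mol. Over 477 steps of the class, computed alike, that change has a median of +5.2 kcal/mol; its middle eight tenths run from +3.7 kcal/mol to +6.3 kcal/mol: this step lies over the upper end of that span. In eight of ten or more of these steps the class's median, added to the barrier at B3LYP-D3(BJ)/def2-SVP, gave the barrier at B3LYP-D3(BJ)/def2-TZVP to within 1.5 kcal/mol: on a next step of the class computed alike allow for that much. On this step itself 18.5 kcal/mol with the median added gives 23.7 kcal/mol, 1.5 kcal/mol from the 25.2 kcal/mol at B3LYP-D3(BJ)/def2-TZVP: within that allowance. B3LYP-D3(BJ)/def2-TZVP puts this step's barrier too low: on the same geometries ωB97M-V/def2-TZVP gives 33.2 kcal/mol.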